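`C[C:2](=[CH2:9])[C:6](F)=[CH2:4].[CH2:8]=[O:3]`

Two bonds have to be made here: C9-C8 forms between a methylene end of the diene and the carbon of the aldehyde, and C4-O3 forms between the other methylene end and the oxygen. No bond is broken outright. Three double bonds give way instead: C9-C2 drops to a single bond, C6-C4 drops to a single bond, and C8-O3 drops to a single bond. In the middle of the diene, C2-C6 rises to a double bond.

The starting materials are the diene `[CH2:9]=[C:2](C)[C:6](=[CH2:4])F`, which carries a methyl group on C2 and a fluorine on C6, and the aldehyde `C=O`. With labels the whole step reads `C[C:2](=[CH2:9])[C:6](F)=[CH2:4].[CH2:8]=[O:3]>>C[C:2]1=[C:6](F)[CH2:4][O:3][CH2:8][CH2:9]1`. The product `C[C:2]1=[C:6](F)[CH2:4][O:3][CH2:8][CH2:9]1` is a six-membered ring with one oxygen in it. The oxygen O3 ends up next to C4, the methylene carbon attached to the fluorine-bearing C6. The carbon C8 ends up next to C9, on the side of the methyl-bearing C2.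

The saddle point for this ring closure, and the minima on both sides of it, were optimised at B3LYP-D3(BJ)/def2-SVP in the gas phase. Three further levels were then applied as single points on those geometries. For someone who wants to use a number from such a study, the questions are practical ones. How high is the barrier at the geometry's own level? What does each of the other three levels do to it? And what does each of them give for the energy of the reaction?

A word on conventions comes before any energy: barriers are counted from the separated molecules; unless something else is named they are given in electronic energy, in the gas phase, at B3LYP-D3(BJ)/def2-SVP.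

Now the shifts, taking the levels one by one. In electronic energy in the gas phase, the change from B3LYP-D3(BJ)/def2-SVP to B3LYP/6-31G(d)//B3LYP-D3(BJ)/def2-SVP raises the barrier, counted from the separated molecules, by 3.9 kcal/mol. Next comes the triple-zeta level with the same functional and dispersion term: in electronic energy in the gas phase, the change from B3LYP-D3(BJ)/def2-SVP to B3LYP-D3(BJ)/def2-TZVP//B3LYP-D3(BJ)/def2-SVP raises the barrier, counted from the separated molecules, by 2.7 kcal/mol. The remaining level changes both functional and basis set: in electronic energy in the gas phase, the change from B3LYP-D3(BJ)/def2-SVP to PBE0-D3(BJ)/def2-TZVP//B3LYP-D3(BJ)/def2-SVP moves the barrier, counted from the separated molecules, by 0.7 kcal/mol, which counts as about the same.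

With the shifts said, the barriers themselves can be set side by side in the same order: on the geometries optimised at B3LYP-D3(BJ)/def2-SVP, the saddle point's and those of the minima on both sides, the barrier in electronic energy above the separated molecules in the gas phase comes to 18.9 kcal/mol at B3LYP-D3(BJ)/def2-SVP, 22.8 kcal/mol at B3LYP/6-31G(d), 21.6 kcal/mol at B3LYP-D3(BJ)/def2-TZVP and 18.2 kcal/mol at PBE0-D3(BJ)/def2-TZVP.

The reaction energies are the other thing to ask about, taken level by level in that order again. For the geometry's own level the calculation finds a reaction energy in electronic energy between the separate, relaxed molecules of the two sides at B3LYP-D3(BJ)/def2-SVP in the gas phase that comes to -31.4 kcal/mol. The second level yields a reaction energy in electronic energy between the separate, relaxed molecules of the two sides at B3LYP/6-31G(d)//B3LYP-D3(BJ)/def2-SVP in the gas phase that comes to -27.7 kcal/mol. The third level has a reaction energy in electronic energy between the separate, relaxed molecules of the two sides at B3LYP-D3(BJ)/def2-TZVP//B3LYP-D3(BJ)/def2-SVP in the gas phase that comes to -25.1 kcal/mol. For the fourth level the result is a reaction energy in electronic energy between the separate, relaxed molecules of the two sides at PBE0-D3(BJ)/def2-TZVP//B3LYP-D3(BJ)/def2-SVP in the gas phase that comes to -35.5 kcal/mol.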